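Look at the ring of atoms in which the bonds change, here in the reaction as drawn: `C1CC1[N+:2](=[CH2:3])[O-:7].C/[CH:4]=[CH:5]/[N+](=O)[O-]>>C[C@H:4]1[CH2:3][N:2](C2CC2)[O:7][C@@H:5]1[N+](=O)[O-]`. At the saddle point the reacting atoms N2, C3, C4, C5 and O7 form a ring of five atoms, and the shape of that transition state is exo. As drawn, from left to right, this step is a 1,3-dipolar cycloaddition of a nitrone to an alkene. What can you read off the drawing? In the nitrone `[CH2:3]=[N+:2]([O-:7])C1CC1` a cyclopropyl group stands on N2, which carries the positive charge, O7 carries the negative charge, and C3 is a methylene end. In the alkene `C/[CH:4]=[CH:5]/[N+](=O)[O-]`, C4 bears a methyl group and C5 bears the nitro group. Two bonds form: C3-C4 is a new bond, and O7-C5 closes the ring. C3-N2 drops to a single bond. C4-C5 drops to a single bond. You arrive at the product `C[C@H]1CN(C2CC2)O[C@@H]1[N+](=O)[O-]`, which keeps the cyclopropyl, methyl and nitro groups.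

Now the open questions. How high does the saddle point stand above the two separate molecules? How far does that number differ from one level to another? And what of the reaction energy?

The saddle point and the minima on both sides were optimised at B3LYP-D3(BJ)/def2-SVP, and every other level here is a single point on those geometries. The setting, unless another is named: electronic energy, B3LYP-D3(BJ)/def2-SVP, the gas phase, with a barrier measured from the separated molecules. Begin with the height of the saddle point: you find a barrier that comes to 3.1 kcal/mol above the separated molecules, in electronic energy at B3LYP-D3(BJ)/def2-SVP in the gas phase. For the step from end to end, you have a reaction energy that comes to -33.0 kcal/mol between the separate, relaxed molecules of the two sides, in electronic energy at B3LYP-D3(BJ)/def2-SVP in the gas phase.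

What happens when you change the basis set alone? That takes you to B3LYP-D3(BJ)/6-31G(d). Here the saddle point carries a barrier that comes to 3.0 kcal/mol above the separated molecules, in electronic energy at B3LYP-D3(BJ)/6-31G(d)//B3LYP-D3(BJ)/def2-SVP in the gas phase. The step as a whole comes with a reaction energy that comes to -33.9 kcal/mol between the separate, relaxed molecules of the two sides, in electronic energy at B3LYP-D3(BJ)/6-31G(d)//B3LYP-D3(BJ)/def2-SVP in the gas phase. Set that barrier beside the first: with B3LYP-D3(BJ)/def2-SVP as the reference, B3LYP-D3(BJ)/6-31G(d)//B3LYP-D3(BJ)/def2-SVP moves the barrier, counted from the separated molecules, by no more than 0.1 kcal/mol, in electronic energy in the gas phase: the two values count as about the same.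

Next, change the functional and keep the basis set of the geometry's level, which gives PBE0-D3(BJ)/def2-SVP. What does the shift look like? With B3LYP-D3(BJ)/def2-SVP as the reference, PBE0-D3(BJ)/def2-SVP//B3LYP-D3(BJ)/def2-SVP gives a barrier, counted from the separated molecules, that is 1.9 kcal/mol lower, in electronic energy in the gas phase. For the step from end to end, you now have a reaction energy that comes to -40.2 kcal/mol between the separate, relaxed molecules of the two sides, in electronic energy at PBE0-D3(BJ)/def2-SVP//B3LYP-D3(BJ)/def2-SVP in the gas phase. The saddle point carries a barrier that comes to 1.2 kcal/mol above the separated molecules, in electronic energy at PBE0-D3(BJ)/def2-SVP//B3LYP-D3(BJ)/def2-SVP in the gas phase and a barrier that comes to 9.1 kcal/mol above the complex of the two partners, in electronic energy at PBE0-D3(BJ)/def2-SVP//B3LYP-D3(BJ)/def2-SVP in the gas phase. The depth of the complex is no sharp number here: in a double-zeta basis close partners borrow each other's basis functions, and that lowers both the complex and the transition state by a few kcal/mol against the separated molecules.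

One more change remains, in both functional and basis set. How high is the saddle point now? You find a barrier that comes to 9.7 kcal/mol above the separated molecules, in electronic energy at ωB97M-V/def2-TZVP//B3LYP-D3(BJ)/def2-SVP in the gas phase. Against the first barrier, with B3LYP-D3(BJ)/def2-SVP as the reference, ωB97M-V/def2-TZVP//B3LYP-D3(BJ)/def2-SVP gives a barrier, counted from the separated molecules, that is 6.6 kcal/mol higher, in electronic energy in the gas phase. The step as a whole comes with a reaction energy that comes to -37.6 kcal/mol between the separate, relaxed molecules of the two sides, in electronic energy at ωB97M-V/def2-TZVP//B3LYP-D3(BJ)/def2-SVP in the gas phase.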